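One bond has to be made and one has to be broken in `c1cc(-c2ccncc2)c[c:5]([N+:8]#[C-:1])c1>>c1cc(-c2ccncc2)c[c:5]([C:1]#[N:8])c1`. C5-C1 forms. C5-N8 breaks. The step drawn here, read from left to right, is a rearrangement of an isocyanide to a nitrile. The reactant is built on a benzene ring that carries two groups. C5 is the ring carbon holding the isocyano group, and it is tied to that group through N8. One ring carbon, bearing hydrogen, stands between C5 and the ring carbon that holds the second group, a pyridine ring. That pyridine ring is joined through the carbon opposite its own nitrogen, and the link between the two rings is a single bond. The remaining positions of the benzene ring all carry hydrogen. In the isocyano group N8 has two neighbours, C5 and C1, and C1 has a single neighbour, N8, which leaves C1 as the end atom of the chain. The drawing puts a formal positive charge on N8 and a formal negative charge on C1, and the molecule as a whole is neutral. The bond changes touch neither ring apart from C5: every other ring atom keeps the neighbours it has in the reactant, and C5 stays in its ring. The atoms C1 and N8 stay joined to each other, with a triple bond drawn between them on both sides of the arrow, and this two-atom unit changes the atom through which it is held to C5. In the product C5 bears C1 through the new bond, C1 stands between C5 and N8, N8 is the end atom, and the formal charges are gone. Counted from the reactant at its lowest located minimum: electronic energies, gas phase, geometries from B3LYP-D3(BJ)/def2-SVP throughout. The barrier of this step: 42.0 kcal/mol at B3LYP/def2-SVP; 42.2 kcal/mol at B3LYP-D3(BJ)/def2-SVP; the move, +0.2 kcal/mol. Its class, 192 steps computed alike, has a median of +0.2 kcal/mol for that change, with eight of ten from -0.1 kcal/mol to +0.4 kcal/mol: this step lies inside that span. A small median move, +0.2 kcal/mol: on a next step of this class computed alike allow for 0.3 kcal/mol around the barrier at B3LYP/def2-SVP with the median added: so near the sum came to the barrier at B3LYP-D3(BJ)/def2-SVP in eight of ten or more of these steps. Tried on this step: 42.2 kcal/mol expected, 42.2 kcal/mol found at B3LYP-D3(BJ)/def2-SVP: off by 0.0 kcal/mol, inside the allowance.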